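The step drawn as `CC[C:4](C)=[N+:8]=[N-:5].FC[C:7]#[CH:6]>>CC[C@:4]1(C)[N:8]=[N:5][C:7](CF)=[CH:6]1` has two bonds to make, C4-C6 and N5-C7. No bond breaks as drawn: C4-N8 drops to a single bond, and C6-C7, triple in `[CH:6]#[C:7]CF`, is double in `CC[C@@:4]1(C)[CH:6]=[C:7](CF)[N:5]=[N:8]1`. C4 carries a methyl and an ethyl group, C7 the fluoromethyl group and C6 a hydrogen. The atoms C4, N8, N5, C7 and C6 make up the ring of the drawn product.

As drawn, from left to right, this step is a 1,3-dipolar cycloaddition of a diazo compound to an alkyne.

At the saddle point the reacting atoms form a ring of five atoms. That saddle point and the minima on both sides were optimised at B3LYP-D3(BJ)/def2-SVP, and every other level in this discussion is a single point on those structures. Three questions are open. How high is the barrier at the level of the geometry? What does each single point give for this one saddle point, and what for the reaction energy? By how much does each of those barriers differ from the value at the geometry's own level?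

The setting, unless another is named: electronic energy, B3LYP-D3(BJ)/def2-SVP, the gas phase, with a barrier measured from the separated molecules. The calculation gives a barrier of 4.7 kcal/mol in electronic energy above the separated molecules at B3LYP-D3(BJ)/def2-SVP in the gas phase. Taking the levels in turn, the first single point comes to a barrier of 4.0 kcal/mol in electronic energy above the separated molecules at PBE0-D3(BJ)/def2-SVP//B3LYP-D3(BJ)/def2-SVP in the gas phase. The second yields a barrier of 6.3 kcal/mol in electronic energy above the separated molecules at M06-2X/6-31G(d)//B3LYP-D3(BJ)/def2-SVP in the gas phase. The third brings a barrier of 7.7 kcal/mol in electronic energy above the separated molecules at ωB97M-V/def2-TZVP//B3LYP-D3(BJ)/def2-SVP in the gas phase. The fourth, closing the series, yields a barrier of 9.8 kcal/mol in electronic energy above the separated molecules at ωB97X-D/def2-TZVP//B3LYP-D3(BJ)/def2-SVP in the gas phase.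

Now the reaction energies, in the same order of levels. The level of the geometry assigns the step a -59.4 kcal/mol reaction energy in electronic energy between the separate, relaxed molecules of the two sides at B3LYP-D3(BJ)/def2-SVP in the gas phase. The first two single points assign it a -68.1 kcal/mol reaction energy in electronic energy between the separate, relaxed molecules of the two sides at PBE0-D3(BJ)/def2-SVP//B3LYP-D3(BJ)/def2-SVP in the gas phase and a -65.5 kcal/mol reaction energy in electronic energy between the separate, relaxed molecules of the two sides at M06-2X/6-31G(d)//B3LYP-D3(BJ)/def2-SVP in the gas phase. The remaining two assign it a -62.6 kcal/mol reaction energy in electronic energy between the separate, relaxed molecules of the two sides at ωB97M-V/def2-TZVP//B3LYP-D3(BJ)/def2-SVP in the gas phase and a -60.5 kcal/mol reaction energy in electronic energy between the separate, relaxed molecules of the two sides at ωB97X-D/def2-TZVP//B3LYP-D3(BJ)/def2-SVP in the gas phase.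

What remains is the difference of each barrier from the value at the geometry's own level, again in the same order. Going from B3LYP-D3(BJ)/def2-SVP to PBE0-D3(BJ)/def2-SVP//B3LYP-D3(BJ)/def2-SVP, in electronic energy in the gas phase, moves the barrier, counted from the separated molecules, by 0.7 kcal/mol: the two values count as about the same. Next, going from B3LYP-D3(BJ)/def2-SVP to M06-2X/6-31G(d)//B3LYP-D3(BJ)/def2-SVP, in electronic energy in the gas phase, raises the barrier, counted from the separated molecules, by 1.6 kcal/mol. For the third single point, going from B3LYP-D3(BJ)/def2-SVP to ωB97M-V/def2-TZVP//B3LYP-D3(BJ)/def2-SVP, in electronic energy in the gas phase, raises the barrier, counted from the separated molecules, by 3.0 kcal/mol. Finally, going from B3LYP-D3(BJ)/def2-SVP to ωB97X-D/def2-TZVP//B3LYP-D3(BJ)/def2-SVP, in electronic energy in the gas phase, raises the barrier, counted from the separated molecules, by 5.1 kcal/mol.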